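Bonds to make and break in `CN(C)[C:4]([O:1][CH2:8][C:2](Br)=[CH2:3])=[S:5]>>CN(C)[C:4](=[O:1])[S:5][CH2:3][C:2](Br)=[CH2:8]`: S5-C3 forms and O1-C8 breaks. As drawn, from left to right, this step is a [3,3] rearrangement of an O-allylic thiono compound to the S-allylic thiolo compound, drawn as one step. On the left, `[CH2:3]=[C:2](Br)[CH2:8][O:1][C:4](=[S:5])N(C)C` is a thiocarbamate built round C4, which carries a dimethylamino group, a double bond to S5 and a single bond to O1. O1 ties C4 to a bromoallyl chain at C8, a methylene carbon; C8 is bonded to C2, which bears the bromine, and C2 is double-bonded to C3, the methylene end of the chain. On the right, `[CH2:8]=[C:2](Br)[CH2:3][S:5][C:4](=[O:1])N(C)C` is the isomeric thiocarbamate, with the chain on S5 and tied there at C3. At C4, the carbon-oxygen link C4-O1 rises to a double bond and S5-C4 drops to a single bond. In the chain, C8-C2 rises to a double bond and C2-C3 drops to a single bond, leaving C8 as the methylene end and C3 as the methylene carbon on sulfur. The geometries come from B3LYP-D3(BJ)/def2-SVP and stay the same at both levels; all energies are electronic energies in the gas phase; a reaction energy is the difference between the reactant and the product, each at its lowest located minimum. This step's reaction energy reads -11.8 kcal/mol at B3LYP-D3(BJ)/def2-SVP and -12.9 kcal/mol at ωB97M-V/def2-TZVP; the shift is -1.1 kcal/mol. For this class (344 counted steps), the shift has a median of -1.3 kcal/mol, eight of ten from -1.9 kcal/mol to -0.8 kcal/mol; among those counted, this step lies inside that span. With a further step of this class in hand, the reaction energy at ωB97M-V/def2-TZVP is estimated as the one at B3LYP-D3(BJ)/def2-SVP less 1.3 kcal/mol, give or take 0.6 kcal/mol, that span's farthest reach from its median; such a margin covers the move from one level to the other and says nothing of the error left at the second. Worked on this step, -11.8 kcal/mol less 1.3 kcal/mol makes -13.1 kcal/mol; the calculation at ωB97M-V/def2-TZVP has -12.9 kcal/mol, a gap of 0.2 kcal/mol, inside the margin.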